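In `CC/[CH:9]=[N+:8](/C)[O-:2].O=C1OC[CH:4]=[CH:6]1>>CC[C@H:9]1[N:8](C)[O:2][C@H:4]2COC(=O)[C@@H:6]12`, C9 carries an ethyl group and one hydrogen and is double-bonded to N8, which bears a methyl group, a formal positive charge and O2 with its formal negative charge. In the second molecule, C4 and C6 are the two carbons of the ring double bond of a five-membered lactone: C6 stands next to the carbonyl carbon and C4 next to the ring methylene, which is bonded to the ring oxygen. As drawn, from left to right, this step is a 1,3-dipolar cycloaddition of a nitrone to an alkene. Two bonds form, C9-C6 and O2-C4. The transition state under discussion is the exo one. The product holds a new five-membered ring of three carbons, one nitrogen and one oxygen, fused to the lactone ring.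

The forecaster reasoned that conjugation with the carbonyl group would make this double bond electron-poor. The forecaster expected the electronics to reinforce the joining of O2 to C4 and of C9 to C6. The forecaster pictured both new bonds closing in a single transition state. The forecaster reasoned that trading two pi bonds for two single bonds would make the step downhill in electronic energy.

How high is the climb? To fix the terms, unless something else is named, an energy here is an electronic energy at ωB97M-V/def2-TZVP on geometries from B3LYP-D3(BJ)/def2-SVP in the gas phase and a barrier is counted from the separated molecules. For this saddle point the calculation yields a barrier that comes to 8.6 kcal/mol above the separated molecules, in electronic energy at ωB97M-V/def2-TZVP//B3LYP-D3(BJ)/def2-SVP in the gas phase. The blind forecast of 13.5 kcal/mol for the barrier in electronic energy above the separated molecules at ωB97M-V/def2-TZVP//B3LYP-D3(BJ)/def2-SVP in the gas phase lies 4.9 kcal/mol over the calculated value.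

The same saddle point can be counted in other kinds of energy. Zero-point energy comes in with a barrier that comes to 10.1 kcal/mol above the separated molecules, in electronic energy with zero-point energy at ωB97M-V/def2-TZVP//B3LYP-D3(BJ)/def2-SVP in the gas phase. Enthalpy then gives a barrier that comes to 9.5 kcal/mol above the separated molecules, in enthalpy at ωB97M-V/def2-TZVP//B3LYP-D3(BJ)/def2-SVP in the gas phase. The free energy of activation is the free-energy difference between the saddle point and the starting state, the quantity that enters the rate constant in transition-state theory. The harmonic treatment yields a barrier that comes to 23.5 kcal/mol above the separated molecules, in free energy (harmonic, 1 atm) at ωB97M-V/def2-TZVP//B3LYP-D3(BJ)/def2-SVP in the gas phase. The low modes after Grimme give a barrier that comes to 23.8 kcal/mol above the separated molecules, in free energy (low modes after Grimme, 1 atm) at ωB97M-V/def2-TZVP//B3LYP-D3(BJ)/def2-SVP in the gas phase. The other standard state brings a barrier that comes to 21.6 kcal/mol above the separated molecules, in free energy (harmonic, 1 M) at ωB97M-V/def2-TZVP//B3LYP-D3(BJ)/def2-SVP in the gas phase, and its low-mode counterpart is a barrier that comes to 21.9 kcal/mol above the separated molecules, in free energy (low modes after Grimme, 1 M) at ωB97M-V/def2-TZVP//B3LYP-D3(BJ)/def2-SVP in the gas phase.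

The separated molecules are one starting point; the complex of the two partners is another. Counted from the complex, the calculation reaches a barrier that comes to 17.0 kcal/mol above the complex of the two partners, in electronic energy at ωB97M-V/def2-TZVP//B3LYP-D3(BJ)/def2-SVP in the gas phase. The same zero gives a barrier that comes to 16.5 kcal/mol above the complex of the two partners, in enthalpy at ωB97M-V/def2-TZVP//B3LYP-D3(BJ)/def2-SVP in the gas phase. The harmonic treatment from there yields a barrier that comes to 20.9 kcal/mol above the complex of the two partners, in free energy (harmonic, 1 atm) at ωB97M-V/def2-TZVP//B3LYP-D3(BJ)/def2-SVP in the gas phase. With the low modes after Grimme the count stands at a barrier that comes to 19.4 kcal/mol above the complex of the two partners, in free energy (low modes after Grimme, 1 atm) at ωB97M-V/def2-TZVP//B3LYP-D3(BJ)/def2-SVP in the gas phase. Counted from the complex of the two partners the barrier in electronic energy at B3LYP-D3(BJ)/def2-SVP in the gas phase is 10.9 kcal/mol higher than counted from the separated molecules. Keep basis-set superposition in mind: with a double-zeta basis, partners that sit close use each other's basis functions, so the complex and the saddle point both come out a few kcal/mol too low relative to the separated molecules.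

Where does the step lead? The step shows a reaction energy of -16.2 kcal/mol between the minima at the two ends of the path, in electronic energy at B3LYP-D3(BJ)/def2-SVP in the gas phase. The calculation also has a reaction energy of -21.9 kcal/mol between the minima at the two ends of the path, in electronic energy at ωB97M-V/def2-TZVP//B3LYP-D3(BJ)/def2-SVP in the gas phase. The two sides show a reaction energy of -32.4 kcal/mol between the separate, relaxed molecules of the two sides, in electronic energy at ωB97M-V/def2-TZVP//B3LYP-D3(BJ)/def2-SVP in the gas phase. The blind forecast of -29.0 kcal/mol for the reaction energy in electronic energy between the separate, relaxed molecules of the two sides at ωB97M-V/def2-TZVP//B3LYP-D3(BJ)/def2-SVP in the gas phase lies 3.4 kcal/mol over the calculated value.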